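Start with the groups at the reacting atoms, and read them off this reaction: `Fc1ccc([C:4]#[N+:9][S-:5])cc1.C[C:6]#[C:2]Br>>C[c:6]1[s:5][n:9][c:4](-c2ccc(F)cc2)[c:2]1Br`. As drawn, from left to right, this step is a 1,3-dipolar cycloaddition of a nitrile sulfide to an alkyne. What do you find on the first molecule? In `Fc1ccc([C:4]#[N+:9][S-:5])cc1`, C4 carries a phenyl ring with fluorine para to that carbon, and C4 is triply bonded to N9. N9 bears the formal positive charge, and its neighbour S5 bears the formal negative charge. And the second molecule? In `C[C:6]#[C:2]Br`, the triple bond joins C6, which carries a methyl group, to C2, which carries a bromine atom. Which atoms meet? You have two bonds to draw: C4-C2 forms between the nitrile sulfide carbon and the bromine-bearing alkyne carbon, and S5-C6 forms between the sulfur and the methyl-bearing alkyne carbon. What comes out is `C[c:6]1[s:5][n:9][c:4](-c2ccc(F)cc2)[c:2]1Br`, a five-membered ring, in which N9 and S5 carry no formal charge. Now look at the old triple bonds: C4-N9 and C2-C6, each drawn triple on the left, are both ring bonds on the right. All barriers rest on electronic energies from B3LYP-D3(BJ)/def2-SVP; as its zero a barrier has the separated molecules; nothing was optimised in a solvent model: the gas-phase geometries are kept, and the energy in such a model is computed on them as they are. For this step a barrier of 8.9 kcal/mol in the gas phase stands beside one of 11.5 kcal/mol in a conductor-like polarizable continuum model of acetonitrile; the shift with the change of medium is +2.6 kcal/mol. In the class as counted, 413 steps, the median shift of the barrier is +2.5 kcal/mol; eight of ten lie between +1.9 kcal/mol and +3.8 kcal/mol; this step, itself counted, lies within that span. Should a further step of the class come up, the barrier in the gas phase plus 2.5 kcal/mol serves as the estimate of the one in the conductor-like model of acetonitrile, plus or minus 1.3 kcal/mol (so far does the span reach from its median); no error of a continuum model is in that margin, only the spread of the shift; with 1.3 kcal/mol of margin on 2.5 kcal/mol, eight cases of ten share the sign of the shift, while its size runs from +1.9 kcal/mol to +3.8 kcal/mol. Worked through for this step, 8.9 kcal/mol plus 2.5 kcal/mol equals 11.4 kcal/mol, while the conductor-like model of acetonitrile gives 11.5 kcal/mol, so that 0.1 kcal/mol lies between the two, inside the margin; the barrier in the gas phase, left as it is, lies 2.6 kcal/mol from the value computed in the conductor-like model of acetonitrile.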